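Good, let us work through this one together, and keep the drawing in front of you the whole time: `CS(=O)(=O)[N:5]=[N+:7]=[N-:4].CCC[C:1]#[C:3]C>>CCC[c:1]1[n:4][n:7][n:5](S(C)(=O)=O)[c:3]1C`

Start with what sits where. The azide chain runs N5, N7, N4, with double bonds drawn from N5 to N7 and from N7 to N4. N5 carries the methylsulfonyl group. N7 stands in the middle of the chain with the formal plus charge. N4 is the open end of the chain, with the formal minus charge and no substituent at all. Now the alkyne. C1 and C3 share the triple bond, C1 carries a propyl chain and C3 carries a methyl group.

Which end of the azide meets which end of the alkyne? You can read that straight off the labels on the right-hand side. N5, with its sulfonyl group, ends up bonded to C3, the carbon with the methyl group. N4 ends up bonded to C1, the carbon with the propyl chain. So two new bonds form, N5-C3 and N4-C1, and the product is a ring of five atoms. Each substituent stays on the atom that carried it.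

As drawn, from left to right, this step is a 1,3-dipolar cycloaddition of an azide to an alkyne.

You will want the ground rules in place for what comes next. Here the level is B3LYP-D3(BJ)/def2-SVP in the gas phase, energies are told in electronic energy and a barrier is measured from the complex of the two partners, save where something else is named. Charges are IAO charges and bond orders are Wiberg bond orders in the IAO basis. The path runs in one stage.

Now follow the path from the reactant end. Keep your eye on N5 and C3, and on N4 and C1: once 3% of the stretch of the path in which the bonds change lies behind, the electronic energy at B3LYP-D3(BJ)/def2-SVP in the gas phase has come to 18.0 kcal/mol above the complex of the two partners; N5-C3 measures 2.52 Å (bond order 0.06), N4-C1 measures 2.46 Å (0.08).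

Where does the transition state lie? The transition state comes at 28% of the stretch of the path in which the bonds change.

How high is it? The climb amounts to a barrier of 22.7 kcal/mol at B3LYP-D3(BJ)/def2-SVP in the gas phase, in electronic energy, above the complex of the two partners. Right beside it stands a barrier of 24.8 kcal/mol at ωB97M-V/def2-TZVP//B3LYP-D3(BJ)/def2-SVP in the gas phase, in electronic energy, above the complex of the two partners.

And how far have the forming bonds come at that point? At the transition state the two forming bonds stand, on average, at 21% of their change in bond order; under 40% counts as early and over 60% as late, so it is early; the per cent of the stretch measures something else, the place on the way.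

Now come back to the two new bonds, N5-C3 and N4-C1, on the product side of the barrier: once 96% of the stretch of the path in which the bonds change lies behind, the electronic energy at B3LYP-D3(BJ)/def2-SVP in the gas phase has come to 31.9 kcal/mol below the complex of the two partners; N5-C3 measures 1.48 Å (bond order 1.11), N4-C1 measures 1.40 Å (1.23).

At 96% of that stretch the path is not yet at its end: the energy there lies 25.5 kcal/mol above the minimum at the product end of the path. The calculation gives a -57.4 kcal/mol reaction energy at B3LYP-D3(BJ)/def2-SVP in the gas phase, in electronic energy, between the minima at the two ends of the path.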